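In `C[C:5](C)([C:4]#N)/[CH:2]=[N:6]/O>>C[C:5](C)=[CH:2][N:6](O)[C:4]#N`, C5 carries two methyl groups and a cyano group whose carbon is C4. C5 is also joined to C2, which bears one hydrogen and is double-bonded to the oxime nitrogen N6, and N6 bears a hydroxyl group. On the right-hand side, N6 carries both the hydroxyl group and the cyano group, while C5 keeps its two methyl groups and is double-bonded to C2. Reading the two sides against each other, N6-C4 forms and C5-C4 breaks. C5-C2 rises to a double bond and C2-N6 drops to a single bond. The cyano group moves from C5 to N6, and the reacting atoms C5, C2, N6 and C4 form a ring of four atoms at the transition state.

The forecaster reasoned that a shift through four centres should be difficult, with the migrating group loosely held at both ends. The forecaster thought the cyano group a reasonable migrating group, able to tolerate negative charge while the skeleton over C5, C2 and N6 became cationic. It expected the hydroxyl group on N6 and the two methyl groups on C5 to stabilize that positive charge. It reasoned that an ion-pair-like transition state should lower the barrier compared with a bare hydrocarbon shift, and it guessed a single figure for the height. The forecaster expected C5-C4 to change before N6-C4, with the cyano group leaving as an anion-like fragment before it could reach N6. It judged that the transition state should be central, with C4 roughly equidistant from C5 and N6. It concluded that the path should run in two stages through its single transition state, with the loss of the old bond and the gain of the new one staggered.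

The path can now be followed from the reactant end. Energies come next, and barriers are counted from the minimum at the reactant end of the path; unless something else is named they are given in electronic energy, in the gas phase, at B3LYP-D3(BJ)/def2-SVP. The bonds need a convention too: the charges are IAO charges and the bond orders are of Wiberg's kind, in the IAO basis. Attention goes to C4 and its bonds N6-C4 and C5-C4: at 25% of the stretch of the path in which the bonds change the electronic energy at B3LYP-D3(BJ)/def2-SVP in the gas phase is 46.8 kcal/mol above the minimum at the reactant end of the path, with N6-C4 at 1.87 Å (bond order 0.26), C5-C4 at 1.57 Å (0.93).

How high is the transition state? The calculation arrives at a barrier of 71.0 kcal/mol in electronic energy above the minimum at the reactant end of the path at B3LYP-D3(BJ)/def2-SVP in the gas phase. Beside it stands a barrier of 77.1 kcal/mol in electronic energy above the minimum at the reactant end of the path at ωB97M-V/def2-TZVP//B3LYP-D3(BJ)/def2-SVP in the gas phase. Concerning this height, the blind forecast of 38.0 kcal/mol for the barrier in electronic energy above the minimum at the reactant end of the path at B3LYP-D3(BJ)/def2-SVP in the gas phase lies 33.0 kcal/mol under the calculated value.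

Where on the path does the transition state lie? The transition state comes at 68% of the stretch of the path in which the bonds change. The blind forecast that the transition state would be central does not hold: judged by how far the bond changes have come, the transition state is late.

And how do N6-C4 and C5-C4 stand there? N6-C4 is further along than C5-C4 at the transition state. Regarding their sequence, the blind forecast that C5-C4 would change before N6-C4 along the path has the numbers leaning against it: they put N6-C4 ahead, though not by enough on every measure for a firm call. The forecast that the path would run in two stages does not hold: along the path the bonds change in one stage.

Next stand the same two bonds at C4: at 100% of the stretch of the path in which the bonds change the electronic energy at B3LYP-D3(BJ)/def2-SVP in the gas phase is 52.5 kcal/mol above the minimum at the reactant end of the path, with N6-C4 at 1.36 Å (bond order 1.13), C5-C4 at 2.34 Å (0.07). At 100% of that stretch the path is not yet at its end: the energy there lies 34.9 kcal/mol above the minimum at the product end of the path. The step carries a reaction energy of 17.6 kcal/mol in electronic energy between the minima at the two ends of the path at B3LYP-D3(BJ)/def2-SVP in the gas phase.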